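I start with what is drawn. The reaction of the methoxy member is `CO[C:4]([C:8](C)=[CH2:6])=[CH2:5].FC(F)C[CH:3]=[O:9]>>CO[C:4]1=[C:8](C)[CH2:6][O:9][C@H:3](CC(F)F)[CH2:5]1`. The diene `[CH2:6]=[C:8](C)[C:4](=[CH2:5])OC` runs C5, C4, C8, C6, with a methylene end at C5 and another at C6. A methyl group sits on C8. The group that varies sits on C4. The aldehyde `[O:9]=[CH:3]CC(F)F` brings C3 and O9, and C3 carries a two-carbon chain with two fluorines at its end. The other member has the diene `[CH2:6]=[C:8](C)[C:4](=[CH2:5])C(=O)OC`, with a methoxycarbonyl group on C4 in place of the methoxy group. The aldehyde is the same in both.

Which bonds change? Two bonds form: C5-C3 and C6-O9. C3-O9, C4-C5 and C6-C8 drop to single bonds, and C4-C8 rises to a double bond. The product ring holds six atoms. C4 forms no new bond to the aldehyde. It stands next to C5, and C5 is an atom that gains a bond. So the change sits right beside the reacting atoms. I commit to that.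

What should the group do? The forecaster reasoned that the diene would have to push electron density from C5 toward C3. It expected positive character to develop on C4. The forecaster expected the methoxy group to feed C5 and to ease that positive character. The forecaster expected the methoxycarbonyl group to drain C5 and to make that character worse. The forecaster concluded that the methoxy member would have the lower barrier, and it expected a firm figure for the gap.

The level is ωB97M-V/def2-TZVP//B3LYP-D3(BJ)/def2-SVP in the gas phase, the energies are given in electronic energy and a barrier is counted from the separated molecules, unless something else is named. Each member's transition state is the exo one; the endo paths are not compared here. On the ranking of the two members: the blind forecast that the methoxy member would have the lower barrier holds: the barrier in electronic energy above the separated molecules at ωB97M-V/def2-TZVP//B3LYP-D3(BJ)/def2-SVP in the gas phase for the methoxy member, 21.7 kcal/mol, is lower than that for the methoxycarbonyl member, 23.5 kcal/mol. The blind forecast of 5.0 kcal/mol for the gap by which the methoxy member would lie below the other, both barriers taken in electronic energy above the separated molecules at ωB97M-V/def2-TZVP//B3LYP-D3(BJ)/def2-SVP in the gas phase, came out 3.2 kcal/mol too large. In the calculation, the barrier in electronic energy above the separated molecules at ωB97M-V/def2-TZVP//B3LYP-D3(BJ)/def2-SVP in the gas phase of the methoxycarbonyl member lies 1.8 kcal/mol above that of the methoxy member.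

Now I go to the two transition states. By bond order is meant the Wiberg bond order in the IAO basis, by charge the IAO charge, at B3LYP-D3(BJ)/def2-SVP. The varied group stands on C4, and C5 is its neighbour. I ask about C5 now. In the optimised structures, the charge on C5 at the transition state of the methoxycarbonyl member, -0.28 e, is more positive than that at the transition state of the methoxy member, -0.35 e. Next comes the aldehyde oxygen, O9. Here the charge on O9 at the transition state of the methoxycarbonyl member, -0.45 e, is more positive than that at the transition state of the methoxy member, -0.52 e.

Now the two new bonds. At the transition state of the methoxy member, C6-O9 is less advanced than C5-C3. How evenly do the bonds change across the pair? The synchronicity at the transition state of the methoxy member, 0.63, is smaller than that at the transition state of the methoxycarbonyl member, 0.84. I check what the two members share. The two members are about the same in the mean share of their change in bond order that the two forming bonds have made, the charge on C6 and the charge on C3, all at the transition state. The transition state is central in both members.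

Where does each step end? The reaction energy in electronic energy between the separate, relaxed molecules of the two sides at ωB97M-V/def2-TZVP//B3LYP-D3(BJ)/def2-SVP in the gas phase for the methoxy member, -27.6 kcal/mol, is higher than that for the methoxycarbonyl member, -35.5 kcal/mol.

Does the charge on C5 at the transition state go along with the barrier here?

In this pair the lower barrier in electronic energy above the separated molecules at ωB97M-V/def2-TZVP//B3LYP-D3(BJ)/def2-SVP in the gas phase goes with the more negative charge on C5 at the transition state.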